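A: Start with two drawn reactants, the methoxy member `CO[C:8]1=[CH:1][C@H:7]2[O:10][C:6](=O)[C@@H:9]1[C:3](OC)=[C:4]2C` and the trifluoromethyl member `CO[C:3]1=[C:4](C)[C@H:7]2[CH:1]=[C:8](C(F)(F)F)[C@@H:9]1[C:6](=O)[O:10]2`. Both are one bridged lactone: a ring of six carbons, with the bridge of C6 and O10 joining C9 to C7. C3 carries a methoxy group and C4 a methyl group in both members.

B: And the group that varies?

A: It stands on C8, which is bonded to C9 and C1. C9 loses a bond in this reaction and C8 loses none. C8 carries the methoxy group in one member and the trifluoromethyl group in the other.

B: What has to happen to the reacting atoms?

A: Drawn for the methoxy member, the reaction is `CO[C:8]1=[CH:1][C@H:7]2[O:10][C:6](=O)[C@@H:9]1[C:3](OC)=[C:4]2C>>CO[c:8]1[cH:1][cH:7][c:4](C)[c:3](OC)[cH:9]1.O=[C:6]=[O:10]`. C9-C6 and C7-O10 break, carbon dioxide leaves, and the ring of six carbons ends up as a benzene ring.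

B: What would one expect from those structures alone, with the group next to a reacting atom?

A: The forecaster reasoned that positive character would build on the ring carbons as the bond to the carbonyl carbon lengthened. A methoxy group on C8 should feed electron density into the ring and soothe that charge. A trifluoromethyl group there should pull density out, and that should work against the charge pattern. The forecaster expected the methoxy member to have the lower barrier, and it guessed a size for the gap as well. What follows is electronic energy at ωB97M-V/def2-TZVP on geometries from B3LYP-D3(BJ)/def2-SVP in the gas phase wherever nothing else is named, with each barrier counted from the reactant at its lowest located minimum. The blind forecast that the methoxy member would have the lower barrier holds: the barrier in electronic energy above the reactant at its lowest located minimum at ωB97M-V/def2-TZVP//B3LYP-D3(BJ)/def2-SVP in the gas phase for the trifluoromethyl member, 16.4 kcal/mol, is higher than that for the methoxy member, 13.9 kcal/mol.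

B: And the gap between the two barriers?

A: The barrier in electronic energy above the reactant at its lowest located minimum at ωB97M-V/def2-TZVP//B3LYP-D3(BJ)/def2-SVP in the gas phase of the methoxy member lies 2.5 kcal/mol below that of the trifluoromethyl member. The blind forecast of 2.0 kcal/mol for the gap by which the methoxy member would lie below the other, both barriers taken in electronic energy above the reactant at its lowest located minimum at ωB97M-V/def2-TZVP//B3LYP-D3(BJ)/def2-SVP in the gas phase, came out 0.5 kcal/mol too small, which counts as a hit.

B: Now the transition states, bond by bond. The group stands beside C9, and C9-C6 is the breaking bond nearest to it. How far has that bond come against C7-O10 in each member?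

A: Bond orders are Wiberg bond orders in the IAO basis and charges are IAO charges, at B3LYP-D3(BJ)/def2-SVP. C7-O10 is further along than C9-C6 at the transition state of the methoxy member, and C7-O10 is further along than C9-C6 at the transition state of the trifluoromethyl member.

B: Where on the path do the two saddle points stand?

A: The transition state is early in both members.

B: And the lengths of the two breaking bonds, with the charges on the four atoms that carry them?

A: The two members are about the same in the C9-C6 distance, the C7-O10 distance, the charge on C9, the charge on C7, the charge on O10 and the charge on C6, all at the transition state.

B: Where does the step end, once carbon dioxide has gone?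

A: The reaction energy in electronic energy between the separate, relaxed molecules of the two sides at ωB97M-V/def2-TZVP//B3LYP-D3(BJ)/def2-SVP in the gas phase for the trifluoromethyl member, -46.3 kcal/mol, is lower than that for the methoxy member, -43.3 kcal/mol.

B: One check on the barriers: what do they come to with the method that produced the geometries?

A: The barrier in electronic energy above the reactant at its lowest located minimum at B3LYP-D3(BJ)/def2-SVP in the gas phase for the trifluoromethyl member, 12.2 kcal/mol, is higher than that for the methoxy member, 9.8 kcal/mol.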